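`C[C:1](=[O:8])[C@H:5](c1ccccn1)[SiH:4](C)C>>C/[C:1]([O:8][SiH:4](C)C)=[CH:5]\c1ccccn1`

`COC(OC)[C@@H:5]([C:1](C)=[O:8])[SiH:4](C)C>>COC(OC)/[CH:5]=[C:1](\C)[O:8][SiH:4](C)C`

One class holds both reactions shown: taken from left to right as drawn, either one is a 1,3-shift of a silyl group from carbon to oxygen.

Same in both the 2-pyridyl member and the dimethoxymethyl member: the left-hand side is a ketone, with O8 as the carbonyl oxygen on C1, and a methyl group and C5 as the two carbons bonded to C1. C5 holds a hydrogen, the dimethylsilyl group through Si4, and the group that varies. The right-hand side of each is a silyl enol ether. Bond changes, told once for both: Si4-O8 forms and Si4-C5 is lost; C1-C5 rises to a double bond and C1-O8 drops to a single bond. Now the one thing that differs. In the 2-pyridyl member the group on C5 is a pyridine ring, bonded through the ring carbon next to the ring nitrogen. In the dimethoxymethyl member it is a carbon carrying two methoxy groups and a hydrogen. Note for later: on the left and on the right alike, this group is bonded directly to C5, an atom whose bonds change, and its own atoms take part in none of the bond changes.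

The four numbers rest on the structures optimised in the gas phase; lower means more negative or less positive, and a lower member is named only where the two differ by more than 1.0 kcal/mol; for both members the reaction energy is taken between the reactant and the product, each at its lowest located minimum, right-hand side less left-hand side; neither the kind of energy nor the level changes: each number is an electronic reaction energy at B3LYP-D3(BJ)/def2-SVP. In the gas phase the reaction energy of the 2-pyridyl member is -9.7 kcal/mol and that of the dimethoxymethyl member -4.3 kcal/mol; the two differ by 5.4 kcal/mol, with the 2-pyridyl member the lower. In a conductor-like polarizable continuum model of acetonitrile the 2-pyridyl member shows a reaction energy of -8.5 kcal/mol, the dimethoxymethyl member one of -2.6 kcal/mol; the 2-pyridyl member's reaction energy is the lower of the two, by 5.9 kcal/mol. The dimethoxymethyl member's reaction energy less the 2-pyridyl member's equals the energy of an exchange on paper, in which the dimethoxymethyl member's reaction runs forwards and the 2-pyridyl member's backwards. The 2-pyridyl member's reaction energy shifts by +1.2 kcal/mol between the gas phase and the conductor-like model of acetonitrile; the dimethoxymethyl member's shifts by +1.7 kcal/mol; that takes the difference from +5.4 kcal/mol to +5.9 kcal/mol: a change of 0.5 kcal/mol. For this class the count runs over 196 pairs, which draw on 185 reactions: signs aside, the median is 1.9 kcal/mol for a reaction energy's shift and 0.4 kcal/mol for a difference's change, and 0.7 kcal/mol bounds the change in eight pairs out of ten; a lower member can be named in the gas phase in 145 pairs: in the conductor-like model of acetonitrile the same member is lower in 135, the other in none, and the call is too close in 10; this pair is part of that count. For one more pair from the class, no correction is applied: the difference in the gas phase is taken over in the conductor-like model of acetonitrile, and eight times out of ten that misses by 0.7 kcal/mol or less; the lower member stays the lower in 135 of 145 pairs that can be ranked; for a single reaction energy the median shift is 1.9 kcal/mol, two times the difference's 0.4 kcal/mol or more; whether the continuum model is right in itself, these counts do not say. For this pair the rule is off by 0.5 kcal/mol, a miss within the 0.7 kcal/mol that covers eight pairs in ten; the ranking is the same both times: the 2-pyridyl member lies lower in the gas phase and in the conductor-like model of acetonitrile.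

How often such an estimate holds was counted on some computed cases of the class; for further cases it may hold less often.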